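`N#CC[N:1]=[N+:8]=[N-:6].CC(C)(C)O/[CH:9]=[CH:7]\C`

Two bonds have to be made in this step, N1-C7 and N6-C9: `N#CC[N:1]=[N+:8]=[N-:6].CC(C)(C)O/[CH:9]=[CH:7]\C>>CC(C)(C)O[C@H:9]1[N:6]=[N:8][N:1](CC#N)[C@H:7]1C`. Nothing is cut apart, but N1-N8 drops to a single bond, and C7-C9 drops to a single bond. The azide is a chain of three nitrogen atoms, N1, N8 and N6. N8 carries the formal positive charge and N6 the formal negative charge. N1 bears the cyanomethyl group, a methylene carbon joined to the cyano group. The other molecule has its double bond between C9 and C7. C9 carries the oxygen of the tert-butoxy group, and C7 carries a methyl group. N1 and N6 are the two ends of the chain, and C7 and C9 the two ends of the double bond. Reading the labels across the arrow pairs N1 with C7 and N6 with C9. The drawn product holds a ring of five atoms, C9, N6, N8, N1 and C7, with the cyanomethyl group on N1 outside it. N8-N6 is drawn double on both sides, and the drawn product carries no formal charges. Both C7 and C9 are stereocentres in the drawn product.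

As drawn, from left to right, this step is a 1,3-dipolar cycloaddition of an azide to an alkene.

The setting, unless another is named: electronic energy, B3LYP-D3(BJ)/def2-SVP, the gas phase, with a barrier measured from the complex of the two partners. The charges are IAO charges and the bond orders are of Wiberg's kind, in the IAO basis. The pairs to watch are N1 with C7 and N6 with C9: the point at 23% of the stretch of the path in which the bonds change has an electronic energy at B3LYP-D3(BJ)/def2-SVP in the gas phase of 21.6 kcal/mol above the complex of the two partners, with 2.35 Å for N1-C7 (bond order 0.15), 2.36 Å for N6-C9 (0.16). Where on the path does the transition state lie? The transition state lies at 40% of the stretch of the path in which the bonds change. At the transition state, the reacting atoms N1, N8, N6, C9 and C7 form a ring of five atoms. How high does the transition state stand? The calculation gives a barrier of 24.0 kcal/mol above the complex of the two partners, in electronic energy at B3LYP-D3(BJ)/def2-SVP in the gas phase, and alongside it a barrier of 28.5 kcal/mol above the complex of the two partners, in electronic energy at ωB97M-V/def2-TZVP//B3LYP-D3(BJ)/def2-SVP in the gas phase. How far have the two forming bonds changed at the transition state? The two forming bonds have made 34% of their change in bond order at the transition state, on average: by that measure (under 40% early, over 60% late) it is early; where it lies on the way, in per cent of the stretch, is another measure. Along the path the bonds change in one stage.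

Back at the pairs N1, C7 and N6, C9, the point at 96% of the stretch of the path in which the bonds change has an electronic energy at B3LYP-D3(BJ)/def2-SVP in the gas phase of 9.5 kcal/mol below the complex of the two partners, with 1.60 Å for N1-C7 (bond order 0.89), 1.61 Å for N6-C9 (0.88). At 96% of that stretch the path is not yet at its end: the energy there lies 9.4 kcal/mol above the minimum at the product end of the path. The step comes out with a -18.9 kcal/mol reaction energy between the minima at the two ends of the path, in electronic energy at B3LYP-D3(BJ)/def2-SVP in the gas phase.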